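`O=[N+]([O-])c1ccccc1[C:6]1=[CH:1][C:2](=[O:7])[C:9](=[O:10])[O:4]1>>O=[N+]([O-])c1ccccc1[C:6]([CH:1]=[C:2]=[O:7])=[O:4].[C-:9]#[O+:10]`

`c1ccc([C:6]2=[CH:1][C:2](=[O:7])[C:9](=[O:10])[O:4]2)c(C2OCCO2)c1>>c1ccc([C:6]([CH:1]=[C:2]=[O:7])=[O:4])c(C2OCCO2)c1.[C-:9]#[O+:10]`

One class holds both reactions shown: taken from left to right as drawn, either one is a loss of carbon monoxide from a furan-2,3-dione to an alpha-oxoketene.

The single change between the two structures is one group on the benzene ring: a nitro group in the nitro member, a 1,3-dioxolan-2-yl group in the 1,3-dioxolan-2-yl member. On the left-hand side of each reaction stands one molecule, a five-membered ring of C6, C1, C2, C9 and O4. This ring carries the carbonyl oxygen O7 on C2 and the carbonyl oxygen O10 on C9, has a double bond between C6 and C1, and bears the benzene ring at C6. On the right-hand side stand two molecules: carbon monoxide, made of C9 and O10, and an open-chain ketene in which the benzene ring bears C6, O4 is the ketone oxygen on C6, and C1 links C6 to C2. In both members O4-C9 breaks and C9-C2 breaks, the five-membered ring opens, and no bond forms between atoms that stood apart. Of the bonds that remain, O4-C6 rises to a double bond, C2-C1 rises to a double bond, C1-C6 drops to a single bond, and C9-O10 rises to a triple bond. On both sides the changed group stands on the ring carbon ortho to the one that bears C6. It is on no atom whose bonds change and next to none: its attached atom, the nitrogen of the nitro group or the carbon between the two oxygens of the 1,3-dioxolan-2-yl group, lies three bonds from C6.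

Right-hand side less left-hand side, taken between the separate, relaxed molecules of the two sides: that is either member's reaction energy; structures are not part of the comparison: reactants and products are the gas-phase ones in both media; what is compared throughout is the electronic reaction energy at B3LYP-D3(BJ)/def2-SVP; lower means further towards the negative; at 1.0 kcal/mol or less apart, two reaction energies are too close to call. In the gas phase the reaction energy of the nitro member is 20.3 kcal/mol and that of the 1,3-dioxolan-2-yl member 22.1 kcal/mol; the difference comes to 1.8 kcal/mol, and the lower value belongs to the nitro member. For the reaction energy in a conductor-like polarizable continuum model of acetonitrile the calculation returns 21.7 kcal/mol for the nitro member and 24.1 kcal/mol for the 1,3-dioxolan-2-yl member, so that the nitro member lies 2.4 kcal/mol lower. On paper, the 1,3-dioxolan-2-yl member's reaction forwards and the nitro member's backwards add up to an exchange, whose energy is the 1,3-dioxolan-2-yl member's reaction energy less the nitro member's. The step from the gas phase to the conductor-like model of acetonitrile changes the reaction energy of the nitro member by +1.4 kcal/mol and that of the 1,3-dioxolan-2-yl member by +2.0 kcal/mol; with its sign, the difference is +1.8 kcal/mol before and +2.4 kcal/mol after the change, 0.6 kcal/mol apart. For 341 pairs from 235 reactions of the class, this change of medium shifts a reaction energy by 1.7 kcal/mol and the difference within a pair by 0.4 kcal/mol, median sizes; in eight pairs out of ten the difference changes by at most 1.0 kcal/mol; ranking is possible in the gas phase for 196 pairs: in the conductor-like model of acetonitrile the ranking comes out the same in 185, opposite in 1, too close to call in 10; this pair is part of that count. If the pair is a new one of this class, estimate the difference in the conductor-like model of acetonitrile by the one in the gas phase; eight times out of ten the two lie within 1.0 kcal/mol; of the 196 ranked pairs the ranking survives in 185; one reaction energy alone shifts by 1.7 kcal/mol in the median, at least double the 0.4 kcal/mol of a difference; the counts compare one setting with the other and give no verdict on the continuum model. The rule, applied to this pair, misses by 0.6 kcal/mol, within the 1.0 kcal/mol allowed; in the gas phase as in the conductor-like model of acetonitrile, the lower reaction energy belongs to the nitro member.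

How often such an estimate holds was counted on some computed cases of the class; for further cases it may hold less often.

B3LYP-D3(BJ)/def2-SVP puts the gas-phase reaction energies too high: on the same geometries ωB97M-V/def2-TZVP gives +12.5 kcal/mol for the nitro member and +14.4 kcal/mol for the 1,3-dioxolan-2-yl member.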